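Looking at `CC(C)[N:6]([CH:4]=[O:2])[CH3:3]`, the forecaster thought of a cyclic arrangement in which the formyl hydrogen and one methyl hydrogen would meet. We can read the bookkeeping off the drawing ourselves. H4 sits on the formyl carbon C4, H3 on the methyl carbon C3, and both carbons hang on N6. On the product side we have `[O+:2]#[C-:4]`, `CC(C)[N:6]=[CH2:3]` and `[H][H]`. So H3-H4 forms, while C4-H4, C3-H3 and N6-C4 break, and N6-C3 rises to a double bond and C4-O2 to a triple bond.

Now the forecaster's reasoning, briefly. It reasoned that three bonds have to break and that one of them is a stabilised amide bond. It thought the two hydrogens would have to meet in an awkward geometry with poor overlap. The forecaster reasoned that eliminations of dihydrogen of this kind should carry high barriers. It thought a polarity match between a hydridic formyl hydrogen and a protic methyl hydrogen might help somewhat. The isopropyl group was thought to stabilise the developing imine slightly. On the geometry, the forecaster reasoned that the formyl unit would have to swing to bring H4 toward H3, so that N6-C4 should be substantially stretched. It expected C3-H3 to be clearly elongated but not broken. The forecaster judged the step to be endothermic and both bonds markedly stretched, so that the transition state should lie toward the product side.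

The data set of Grambow, Pattanaik and Green reports no path followed down from this saddle point; it checked that the motion of the imaginary mode fits the bonds that change. The saddle point and the energies at B97-D3/def2-mSVP are the set's: electronic energies with zero-point energy in the gas phase, each side as the set optimised it, the molecules of a side together as one complex. Ours, at B3LYP-D3(BJ)/def2-SVP on the set's geometries, are the bond orders (Wiberg, IAO basis), the IAO charges and any energy named at that level.

We go to the geometry of the five-atom ring at the saddle point. Take the methyl hydrogen: the optimised structures have a C3-H3 distance of 1.10 Å in the reactant and a C3-H3 distance of 1.72 Å at the transition state. The forecast of 1.45 Å for C3-H3 is 0.27 Å shorter than the calculated value. Next the amide bond, where we find an N6-C4 distance of 1.37 Å in the reactant and an N6-C4 distance of 1.77 Å at the transition state. On that bond: the forecast of 1.95 Å for N6-C4 is 0.18 Å longer than the calculated value. For the two hydrogens the computed structure shows an H3-H4 distance of 0.87 Å, beside an H3-H4 distance of 0.75 Å in the products' complex. The formyl hydrogen has a C4-H4 distance of 1.62 Å at the transition state.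

How far has each bond come in bond order? C3-H3 has made 72% of its change in bond order, and C4-H4 has made 67% of its change in bond order. H3-H4 has made 62% of its change in bond order, and N6-C4 has made 51% of its change in bond order. The four forming and breaking bonds have made 63% of their change in bond order on average. We also note a synchronicity of 0.93 at the transition state. As to where the saddle point lies, the blind forecast that the transition state would be late holds: the transition state is late.

That leaves the energies. The calculation gives a 39.4 kcal/mol reaction energy. For the way back we have a 32.3 kcal/mol reverse barrier above the products' complex. In the forward direction the saddle point stands as a 71.7 kcal/mol barrier above the reactant. And for the height, the blind forecast of 85.0 kcal/mol for the barrier lies 13.3 kcal/mol over the calculated value.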